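What does it cost to stitch these two molecules into one ring? I start from the drawing: `CS(=O)(=O)[N:7]=[N+:9]=[N-:3].C[C:1](C)=[CH:6][N+](=O)[O-]>>CS(=O)(=O)[N:7]1[N:9]=[N:3][C:1](C)(C)[C@H:6]1[N+](=O)[O-]`. The step drawn here, read from left to right, is a 1,3-dipolar cycloaddition of an azide to an alkene. Partner A is `CS(=O)(=O)[N:7]=[N+:9]=[N-:3]`, which bears N3, N7 and N9, and partner B is `C[C:1](C)=[CH:6][N+](=O)[O-]`, which bears C1 and C6.

Now the atoms. N7 carries the methanesulfonyl group, N3 is the bare end of the chain, and N9 sits between them. On the alkene, C1 carries two methyl groups, and C6 carries the nitro group and one hydrogen. Two bonds have to form: N7-C6 and N3-C1. The C6-C1 double bond drops to a single bond, and N7-N9 drops to a single bond. The product holds a five-membered ring.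

I have my questions ready. Do the two new bonds grow in one event or in sequence? How far has each come at the top of the path? What does each partner pay to bend into shape?

I go to the saddle point. The calculation locates one with a single imaginary frequency of 432i cm-1. The path runs in one stage. There the forming bonds have lengths of 2.09 Å for N7-C6 and 2.02 Å for N3-C1 at the transition state. For scale, the finished ring has an N7-C6 distance of 1.42 Å at the product end of the path and an N3-C1 distance of 1.49 Å.

I want a second measure of progress. By bond order is meant the Wiberg bond order in the IAO basis, by charge the IAO charge, at B3LYP-D3(BJ)/def2-SVP. N7-C6 has covered 36% of the way to its product bond order at the transition state, and N3-C1 has covered 45% of the way to its product bond order. The two forming bonds have made 40% of their change in bond order on average, and the transition state is central.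

Now the height. The level is ωB97M-V/def2-TZVP//B3LYP-D3(BJ)/def2-SVP in the gas phase, the energies are given in electronic energy and a barrier is counted from the separated molecules, unless something else is named. The climb comes out as a barrier that comes to 23.1 kcal/mol above the separated molecules, in electronic energy at ωB97M-V/def2-TZVP//B3LYP-D3(BJ)/def2-SVP in the gas phase.

I turn to the bending of each partner. The electronic distortion energy of partner B at B3LYP-D3(BJ)/def2-SVP in the gas phase, 11.9 kcal/mol, is smaller than that of partner A, 29.9 kcal/mol. The 29.9 kcal/mol of electronic energy to distort partner A, the 11.9 kcal/mol of electronic energy to distort partner B and the electronic interaction energy of -27.2 kcal/mol between them add up to the barrier of 14.6 kcal/mol in electronic energy above the separated molecules at B3LYP-D3(BJ)/def2-SVP in the gas phase.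

Last, where does the step end? The balance is a -32.7 kcal/mol reaction energy between the separate, relaxed molecules of the two sides, in electronic energy at ωB97M-V/def2-TZVP//B3LYP-D3(BJ)/def2-SVP in the gas phase.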